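`C[C@@H]1[C@@H](C)[C@H:4]2[CH:3]=[CH:9][C@@H:6]1[N:1]=[N:2]2>>C[C@@H]1[C@@H](C)[CH:4]=[CH:3][CH:9]=[CH:6]1.[N:1]#[N:2]`

`C[C@H]1[C@H](S(C)(=O)=O)[C@@H:4]2[CH:3]=[CH:9][C@H:6]1[N:1]=[N:2]2>>C[C@H]1[C@H](S(C)(=O)=O)[CH:4]=[CH:3][CH:9]=[CH:6]1.[N:1]#[N:2]`

Read from left to right, both reactions drawn here are of one class: each is a retro-Diels-Alder loss of dinitrogen from the bridged adduct of an azine and an alkene or allene.

Same in both the methyl member and the methylsulfonyl member: a bridged bicycle. Two bridgehead carbons, C4 and C6, are linked by three bridges of two atoms each. One bridge is nitrogen, N1-N2, drawn double, with N1 on C6 and N2 on C4. One is carbon, C3-C9, also drawn double, with C3 on C4 and C9 on C6. The third is a saturated pair of unlabelled ring carbons, one bonded to C4, the other to C6.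

Bonds, for both: C6-N1 and N2-C4 break, and no new bond joins atoms that were apart. N1-N2 rises to a triple bond. C4-C3 and C6-C9 each rise to a double bond, and C3-C9 drops to a single bond.

The saturated carbon bonded to C6 carries a methyl group in both members. The change is on its neighbour, the saturated carbon bonded to C4: methyl in the methyl member, methylsulfonyl in the methylsulfonyl member. So the varied group stands next to C4, an atom that loses a bond, and is attached to no atom that gains or loses one.

Products: dinitrogen from N1 and N2, plus a six-membered carbon ring with two conjugated double bonds and its two substituents on adjacent saturated carbons.

The geometries come from the gas phase for both media; which barrier is the lower is said only for gaps over 1.0 kcal/mol; the two barriers have the same kind of zero: the reactant at its lowest located minimum; the numbers compared are electronic energies at B3LYP-D3(BJ)/def2-SVP.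

In the gas phase, the methyl member has a barrier of 6.8 kcal/mol and the methylsulfonyl member one of 6.0 kcal/mol; the gap, 0.8 kcal/mol, is too close to call.

The barriers in a conductor-like polarizable continuum model of acetonitrile are 8.8 kcal/mol for the methyl member and 7.5 kcal/mol for the methylsulfonyl member; the methylsulfonyl member's is the lower by 1.3 kcal/mol.

The barriers move by +2.0 kcal/mol for the methyl member and by +1.5 kcal/mol for the methylsulfonyl member between the gas phase and the conductor-like model of acetonitrile; with its sign, as the methylsulfonyl member's barrier less the methyl member's, the gap reads -0.8 kcal/mol and then -1.3 kcal/mol: a move of 0.5 kcal/mol.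

With 416 pairs of 385 reactions of this class counted, the median size of a barrier's move is 1.7 kcal/mol, that of a gap's move 0.1 kcal/mol; 0.3 kcal/mol or less is the move of eight gaps in ten; the order that is called in the gas phase, in 71 pairs, stands in the conductor-like model of acetonitrile in 44, is turned round in none and is too close to call in 27; this pair is among those counted.

If a further pair of this class is in question, take the gap in the gas phase as the estimate of the gap in the conductor-like model of acetonitrile, usually to within 0.3 kcal/mol; a barrier by itself moves by 1.7 kcal/mol in the median, at least twice as far as a gap (0.1 kcal/mol); what is counted is what the change of medium does to a pair's gap, not the error of the continuum model.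

With 0.5 kcal/mol, the move of this pair's gap lies beyond the allowance of 0.3 kcal/mol; in the gas phase the two are too close to call; in the conductor-like model of acetonitrile the methylsulfonyl member has the lower barrier.

How often such an estimate holds was counted on some computed cases of the class; for further cases it may hold less often.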